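What could the forecaster see, and what not? It saw the reactant `C[O:3][C:4](C)(N)[C:5](C)=[C:6]=N`, the product `[H]/N=[C:6]([O:3]C)/[C:5](C)=[C:4](\C)N`, and the list of bonds that change. It saw no energy, no length and no bond order from any calculation.

What do the drawn structures say? In the reactant the methoxy oxygen O3 is bonded to C4, a saturated carbon that also bears a methyl group and an amino group. C4 is bonded to C5, which carries a methyl group and is doubly bonded to C6, and C6 is doubly bonded to a nitrogen. In the product O3 sits on C6. Between the two pictures C4-O3 breaks and C6-O3 forms. In the drawings C5-C4 rises to a double bond and C6-C5 drops to a single bond. The reacting atoms O3, C4, C5 and C6 form a ring of four atoms at the transition state.

How did the forecaster reason about the look of the transition state? The forecaster reasoned that the amino group would feed electron density into the carbon that gives up the oxygen. It reasoned that this should ease the loosening of the old carbon-oxygen bond. The forecaster pictured the carbon between the two double bonds as a ready target for the oxygen lone pair. It expected a release of energy that might pull the transition state toward the reactant side. The forecaster argued that the ring of four atoms would nevertheless keep both carbon-oxygen contacts partial, so it expected a central transition state. It guessed that the breaking bond would be somewhat shorter than the forming one.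

How did it reason about the height of the barrier? The forecaster thought that a ring of four atoms and a separation of charge would be costly. It expected the amino group and the cumulated double bonds to take away part of that cost.

What does the saddle point look like in the calculation? The geometry there has C4-O3 at 1.97 Å and C6-O3 at 1.78 Å at the transition state. The guess that the breaking bond would be shorter than the forming one does not hold. For what follows, bond orders are Wiberg bond orders in the IAO basis and charges are IAO charges, at B3LYP-D3(BJ)/def2-SVP on the data set's geometries. The two carbon-oxygen contacts show a C4-O3 bond order of 0.36 at the transition state and a C6-O3 bond order of 0.47. The carbon chain shows a C5-C4 bond order of 1.06 and a C6-C5 bond order of 1.47. On the share of change in each: C4-O3 has made 61% of its change in bond order, and C6-O3 has made 45% of its change in bond order. On average the two forming and breaking bonds stand at 53% of their change in bond order. The charges come out as a charge of 0.31 e on C4, a charge of 0.28 e on C6 and a charge of -0.45 e on O3.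

How are the energies counted? For every energy below, barriers are counted from the reactant as the data set optimised it on its own; unless something else is named they are given in electronic energy, in the gas phase, at B3LYP-D3/TZVP. The RGD1 data set gives the energies, at B3LYP-D3/TZVP; ours, on the set's geometries, are the bond orders and charges, at B3LYP-D3(BJ)/def2-SVP; the set assigned the saddle point to this reaction with a trained classifier, and it reports no path followed from it at a DFT level. The data set lists this step in the opposite direction: the side told here as the reactant is the one that it lists as the product, and the barrier told here is counted from the data set's own energies of the saddle point and of that side.

How high is the barrier? The calculation gives a barrier in electronic energy at B3LYP-D3/TZVP in the gas phase (above the reactant as the data set optimised it on its own) that comes to 33.9 kcal/mol. Between the two sides it gives a reaction energy of -18.2 kcal/mol in electronic energy at B3LYP-D3/TZVP in the gas phase (between the molecules of the two sides, each as the data set optimised it on its own). For the way back it gives a reverse barrier in electronic energy at B3LYP-D3/TZVP in the gas phase (above the product as the data set optimised it on its own) that comes to 52.1 kcal/mol.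

What became of each item? On the position of the transition state: the blind forecast that the transition state would be central holds: this is a central transition state. On the breaking bond: the blind forecast of 1.95 Å for C4-O3 at the transition state is 0.02 Å shorter than the calculated value and counts as a hit. On the forming bond: the forecast of 2.05 Å for C6-O3 is 0.27 Å longer than the calculated value. On the barrier: the blind forecast of 32.0 kcal/mol for the barrier in electronic energy at B3LYP-D3/TZVP in the gas phase (above the reactant as the data set optimised it on its own) lies 1.9 kcal/mol under the calculated value and counts as a hit.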